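`O=[S@@:1]1[CH2:4][CH:7]=[CH:9][CH2:3][O:6]1>>O=[S:1]=[O:6].[CH2:4]=[CH:7][CH:9]=[CH2:3]`

`O=[S@:1]1[CH2:4][C:7](c2ccncc2)=[CH:9][CH2:3][O:6]1>>O=[S:1]=[O:6].c1cc([C:7](=[CH2:4])[CH:9]=[CH2:3])ccn1`

The two reactions shown share their class: either one, taken from left to right as drawn, is a retro-hetero-Diels-Alder loss of sulfur dioxide from a sultine to a diene.

The hydrogen member and the 4-pyridyl member share the same six ring atoms and the same bond changes. On the left-hand side of each stands a single molecule, a six-membered ring in which S1 carries an exocyclic oxygen and is bonded to O6 and to the methylene carbon C4. O6 is bonded to the methylene carbon C3, and the double bond C7-C9 links C4 to C3 along the carbon side of the ring. On the right-hand side of each stand two separate molecules: sulfur dioxide, which holds S1 and O6, and an open-chain diene, which runs C4, C7, C9, C3. Two bonds break, C4-S1 and C3-O6, and the ring is gone. Between the two sides, C4-C7 rises to a double bond, C9-C3 rises to a double bond and O6-S1 rises to a double bond, while C7-C9 drops to a single bond.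

The one group that differs stands on C7: the hydrogen member has a hydrogen there, the 4-pyridyl member a 4-pyridyl ring, attached through its carbon para to the ring nitrogen. That group sits directly on an atom whose bonds change. On the left-hand side C7 is a ring carbon of the sultine; on the right-hand side it is an inner carbon of the diene, bonded to C4 and C9.

For both members the reaction energy is taken between the separate, relaxed molecules of the two sides, right-hand side less left-hand side; lower means further towards the negative; at 1.0 kcal/mol or less apart, two reaction energies are too close to call; structures are not part of the comparison: reactants and products are those optimised at B3LYP-D3(BJ)/def2-SVP for both levels; only the level changes; the reaction energies stay electronic and in the gas phase.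

The hydrogen member has a reaction energy of 14.4 kcal/mol at B3LYP-D3(BJ)/def2-SVP, the 4-pyridyl member one of 16.5 kcal/mol; the two differ by 2.1 kcal/mol, with the hydrogen member the lower.

At B3LYP-D3(BJ)/def2-TZVP the hydrogen member shows a reaction energy of 4.3 kcal/mol, the 4-pyridyl member one of 6.0 kcal/mol: a difference of 1.7 kcal/mol, and the hydrogen member lies lower.

The difference, the 4-pyridyl member's reaction energy less the hydrogen member's, is itself a reaction energy: that of a formal exchange, the 4-pyridyl member's reaction run forwards and the hydrogen member's run backwards.

From B3LYP-D3(BJ)/def2-SVP to B3LYP-D3(BJ)/def2-TZVP, -10.1 kcal/mol is the shift of the hydrogen member's reaction energy and -10.5 kcal/mol that of the 4-pyridyl member's: the difference goes from +2.1 kcal/mol to +1.7 kcal/mol, a change of 0.4 kcal/mol.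

For this class the count runs over 306 pairs, which draw on 266 reactions: a pair's difference changes by a median of 0.3 kcal/mol, against 10.7 kcal/mol for a reaction energy alone, both as sizes; in eight pairs out of ten the change is 0.9 kcal/mol or less; of 159 pairs with a lower member at B3LYP-D3(BJ)/def2-SVP, that member is still the lower at B3LYP-D3(BJ)/def2-TZVP in 130, the other one in none, and the call is too close in 29; this pair is one of the pairs counted for the class.

If a pair is a new one of this class, take the difference as it stands at B3LYP-D3(BJ)/def2-SVP and use that value at B3LYP-D3(BJ)/def2-TZVP: eight pairs out of ten stay within 0.9 kcal/mol; the ranking is kept in 130 of 159 ranked pairs; a difference changes by 0.3 kcal/mol in the median, a reaction energy on its own shifts by 10.7 kcal/mol: at least twice as much; the counts compare one setting with the other and give no verdict on either level.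

Held against that rule, this pair's difference changes by 0.4 kcal/mol, within the rule's 0.9 kcal/mol; the hydrogen member stays the lower member, at B3LYP-D3(BJ)/def2-SVP and at B3LYP-D3(BJ)/def2-TZVP.

How often such an estimate holds was counted on some computed cases of the class; for further cases it may hold less often.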